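Start with the groups at the reacting atoms, and read them off the reaction as drawn: `O=C1CC[N+:7](=[CH2:2])[N-:3]1.COC(=O)C[C:9]#[C:6]C>>COC(=O)C[C:9]1=[C:6](C)[N:3]2C(=O)CC[N:7]2[CH2:2]1`. The step drawn here, read from left to right, is a 1,3-dipolar cycloaddition of an azomethine imine to an alkyne.

What is the molecule on the left of the plus sign? It is a five-membered ring of N3, N7, two methylene carbons and a carbonyl carbon. N3 bears the formal negative charge and is bonded to the carbonyl carbon. N7 bears the formal positive charge and is bonded to a ring methylene. Outside the ring, N7 carries C2, a methylene end joined to it by a double bond.

And the other molecule? It is an open chain with a triple bond between C6 and C9. C6 carries a methyl group. C9 carries a methylene group, and that methylene is joined to the carbonyl carbon of a methyl ester group.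

What do you find on the product side? You find one molecule with two five-membered rings that share the N3-N7 bond. One is the ring you have just met, with its carbonyl group on N3. The other is new, and its members are C2, N7, N3, C6 and C9.

Which bonds are new? Two bonds form: C2-C9 and N3-C6. Which are gone? None breaks as drawn. C2-N7 drops to a single bond. C9-C6, drawn triple among the reactants, is drawn double in the product. Neither nitrogen bears a formal charge in the product.

The geometries come from B3LYP-D3(BJ)/def2-SVP and stay the same at both levels; a reaction energy is the difference between the separate, relaxed molecules of the two sides; electronic energies in the gas phase are used throughout. This step's reaction energy is -62.5 kcal/mol at B3LYP-D3(BJ)/def2-SVP and -52.6 kcal/mol at B3LYP-D3(BJ)/def2-TZVP: a shift of +9.9 kcal/mol. Over 448 counted steps of this class, the shift has a median of +9.2 kcal/mol, eight of ten from +8.2 kcal/mol to +10.2 kcal/mol; among those counted, this step lies inside that span. For a further step in this class, the class's rule gives that step's reaction energy at B3LYP-D3(BJ)/def2-TZVP as the one at B3LYP-D3(BJ)/def2-SVP plus 9.2 kcal/mol, give or take 1.0 kcal/mol (how far that span reaches from its median); it is the shift's spread that the margin measures: how near either level comes to the true value is another matter. This step by the rule: -62.5 kcal/mol plus 9.2 kcal/mol comes to -53.3 kcal/mol, where B3LYP-D3(BJ)/def2-TZVP gives -52.6 kcal/mol; the two values lie 0.7 kcal/mol apart, inside the margin; the rule aside, 9.9 kcal/mol separates the value at B3LYP-D3(BJ)/def2-SVP from the value at B3LYP-D3(BJ)/def2-TZVP.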